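The forecaster could see the structures, the bonds that change, the level and the medium, and it could see no energy, no length and no charge from the calculation. The step as drawn is `C[N:9](C)C.C1C[CH:6]([Cl:5])C1>>C[N+:9](C)(C)[CH:6]1CCC1.[Cl-:5]`. The step drawn here, read from left to right, is a Menshutkin reaction (an amine with an alkyl halide). Partner A is `C[N:9](C)C`, which bears N9, and partner B is `[Cl:5][CH:6]1CCC1`, which bears Cl5 and C6. The ring of partner B has four carbon atoms. N9 carries three methyl groups and C6 bears Cl5. On the right of the arrow N9 carries a formal positive charge and Cl5 stands alone as chloride. N9-C6 forms and C6-Cl5 breaks.

What would have to be judged from this drawing alone? The forecaster pictured N9 arriving at C6 opposite Cl5. It reasoned that the small ring would resist the opening of the angle at C6 that such an attack would ask for. It reasoned that the methyl groups on N9 would press against the ring methylene groups beside C6 and add a further cost. The forecaster concluded that the barrier should stand above that of an open-chain secondary chloride. For the geometry the forecaster expected N9-C6 to be still long at the transition state, and it expected C6-Cl5 to be stretched well beyond its normal length. The forecaster guessed a figure for the barrier and for each of the two lengths. The forecaster concluded that the transition state would be central.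

What must be settled before any energy is where the atoms stand, and a length is the plainest thing to ask for. Take the bond that is lost. The path opens with C6-Cl5 measuring 1.83 Å at the reactant end of the path. The optimised structure then has C6-Cl5 measuring 2.39 Å at the transition state; the forecast of 2.40 Å for C6-Cl5 was 0.01 Å too long, which counts as a hit.

How far apart are N9 and C6 at that same point? The computed geometry has N9-C6 measuring 2.44 Å. The forecast of 2.10 Å for N9-C6 was 0.34 Å too short. The path closes with N9-C6 measuring 1.52 Å at the product end of the path.

A distance alone does not tell how much of a bond is there, and for that a bond order has to be brought in. Bond orders are Wiberg bond orders in the IAO basis and charges are IAO charges, at B3LYP-D3(BJ)/ma-def2-SVP (with p functions on hydrogen). The calculation assigns N9-C6 with a bond order of 0.23 at the transition state and C6-Cl5 with a bond order of 0.43. How much of the whole change does that amount to? N9-C6 has covered 24% of the way to its product bond order, and C6-Cl5 has covered 54% of the way to its product bond order. On average the two forming and breaking bonds stand at 39% of their change in bond order. The blind forecast that the transition state would be central does not hold: this is an early transition state.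

Which of the two bonds has moved on, then? C6-Cl5 is further along than N9-C6 at the transition state. Over the whole route, along the path N9-C6 lags behind C6-Cl5. Is anything found between the two ends of the path that could be stopped at? The path has a single stage, with a synchronicity of 0.62 at the transition state.

The next thing to ask is where the electrons have gone by this point. Partner A has given up 0.20 e of charge at the transition state, and partner B has taken up 0.20 e of charge at the transition state. On the atom that leaves, the reactant end of the path has Cl5 with a charge of -0.20 e at the reactant end of the path, and the transition state has Cl5 with a charge of -0.66 e at the transition state. Which pairing of frontier orbitals lies closer? The gap from the HOMO of partner A to the LUMO of partner B at B3LYP-D3(BJ)/ma-def2-SVP (with p functions on hydrogen), 6.1 eV, is smaller than the gap from the HOMO of partner B to the LUMO of partner A at B3LYP-D3(BJ)/ma-def2-SVP (with p functions on hydrogen), 8.4 eV.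

What remains is what this geometry costs. Unless something else is named, an energy here is an electronic energy at ωB97M-V/def2-TZVP on geometries from B3LYP-D3(BJ)/ma-def2-SVP (with p functions on hydrogen) in a conductor-like polarizable continuum model of acetonitrile, and a barrier is counted from the separated molecules; the geometries were optimised in that medium too. Which partner pays for reaching the transition state? The electronic distortion energy of partner B at B3LYP-D3(BJ)/ma-def2-SVP (with p functions on hydrogen) in a conductor-like polarizable continuum model of acetonitrile, 22.1 kcal/mol, is larger than that of partner A, 0.1 kcal/mol. The pieces of that account can be set side by side: the 0.1 kcal/mol of electronic energy to distort partner A, the 22.1 kcal/mol of electronic energy to distort partner B and the electronic interaction energy of -10.9 kcal/mol between them add up to the barrier of 11.3 kcal/mol in electronic energy above the separated molecules at B3LYP-D3(BJ)/ma-def2-SVP (with p functions on hydrogen) in a conductor-like polarizable continuum model of acetonitrile. Across the whole step stands a reaction energy in electronic energy between the separate, relaxed molecules of the two sides at ωB97M-V/def2-TZVP//B3LYP-D3(BJ)/ma-def2-SVP (with p functions on hydrogen) in a conductor-like polarizable continuum model of acetonitrile that comes to -19.5 kcal/mol.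

One question is left open, and it is how high the climb stands at the home level of this account. The calculation arrives at a barrier of 19.1 kcal/mol in electronic energy above the separated molecules at ωB97M-V/def2-TZVP//B3LYP-D3(BJ)/ma-def2-SVP (with p functions on hydrogen) in a conductor-like polarizable continuum model of acetonitrile. The blind forecast of 24.0 kcal/mol for the barrier in electronic energy above the separated molecules at ωB97M-V/def2-TZVP//B3LYP-D3(BJ)/ma-def2-SVP (with p functions on hydrogen) in a conductor-like polarizable continuum model of acetonitrile was 4.9 kcal/mol too high.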